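One ketene, `CO[CH:9]=[C:1]=O`, bears a methoxy group and a hydrogen on C9, the carbon joined by a double bond to C1. The other ketene, `COC(C)=[C:5]=[O:6]`, bears a methoxy group and a methyl group on the carbon joined by a double bond to C5, and C5 also has a double bond to O6. The product drawn from these two molecules is `CO/C(C)=[C:5]1/[C@H:9](OC)[C:1](=O)[O:6]1`. The step drawn here, read from left to right, is a [2+2] cycloaddition of two ketenes to a 4-alkylidene beta-lactone (the diketene type). The product contains a four-membered ring with one oxygen atom in it. C9-C5 is a new bond between the two molecules, and C1-O6 is the second new bond. C9-C1 drops to a single bond, and C5-O6 drops to a single bond. C9 now carries four single bonds, to C1, to C5, to the hydrogen and to the oxygen of its methoxy group, and the drawing marks it as a stereocentre. C1 is the carbonyl carbon of the ring, and O6 is the ring oxygen between C1 and C5. C5 lies in the ring and carries a double bond to the carbon outside it that bears the methoxy and methyl groups. Electronic energies in the gas phase are used throughout; a reaction energy is the difference between the separate, relaxed molecules of the two sides; the two levels differ in how the energy is computed, not in the structures: the geometries are those of B3LYP-D3(BJ)/def2-SVP. This step's reaction energy is -49.6 kcal/mol at M06-2X/def2-TZVP and -50.9 kcal/mol at ωB97M-V/def2-TZVP; that is a shift of -1.3 kcal/mol. Over 134 counted steps of this class, shifts run from -2.5 kcal/mol to -1.3 kcal/mol in eight cases of ten, with a median of -1.9 kcal/mol; this step, one of those counted, lies at the upper end of that span. For a further step of this class, the reaction energy at ωB97M-V/def2-TZVP is estimated as the one at M06-2X/def2-TZVP less 1.9 kcal/mol; 0.6 kcal/mol is the margin, as far as that span reaches from the median; such a margin covers the move from one level to the other and says nothing of the error left at the second. For this step the rule yields -49.6 kcal/mol less 1.9 kcal/mol, that is -51.5 kcal/mol; the value computed at ωB97M-V/def2-TZVP is -50.9 kcal/mol, 0.6 kcal/mol away, inside the margin.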